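The forecaster thought first of a ring closure by four electrons, and it reasoned that the two ends of the diene would twist toward each other until they bond. Let us put the molecule on the board ourselves: `C/[C:5](N)=[CH:3]\[C:4](N)=[CH:9]/N` goes to `C[C:5]1(N)[CH:3]=[C:4](N)[CH:9]1N`. C5 carries a methyl group and an amino group, C4 carries an amino group, C9 carries an amino group and a hydrogen, and C3 carries only a hydrogen. C5-C9 forms, and with it a ring of four carbon atoms closes. C4-C9 drops to a single bond. C5-C3 drops to a single bond. C4-C3 rises to a double bond. That is all the drawing tells us.

Now the rest of the forecast. The forecaster reasoned that the open diene should be the more stable side, so the closure would have to pay for the ring as well as for the twisting. It argued that the amino groups on C5 and C9 would stabilise the open chain through conjugation with the double bonds, and that they would give this up once their carbons become saturated. The amino group on C4 was expected to matter less, since it would keep its conjugation with the remaining double bond. The forecaster thought that amino groups at both ends would push the twisted transition state up in energy, since it saw no group that could take up charge. From all this it expected a barrier somewhat above that of a plain diene closure. The forecaster inferred that a costly closure should have a transition state looking like the ring, with the ends already rotated and pyramidal. The new bond would then be well inside contact distance yet still stretched.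

We turn to the calculation, geometry before energy. On the course of the path, the path runs in one stage. At the saddle point the calculation gives C5-C9 at 2.24 Å at the transition state, and the finished ring has C5-C9 at 1.60 Å at the product end of the path. A word on terms: by bond order is meant the Wiberg bond order in the IAO basis, by charge the IAO charge. The calculation gives a bond order of 0.41 for C5-C9 at the transition state, and C5-C9 stands at 43% of its change in bond order. Around the ring we find a bond order of 1.23 for C4-C9, a bond order of 1.46 for C4-C3 and a bond order of 1.22 for C5-C3. For the charges on the two ends, the calculation gives 0.13 e on C5 at the reactant end of the path and -0.11 e on C9. At the top of the path it gives 0.15 e on C5 at the transition state and -0.13 e on C9.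

How high is the climb? The convention comes before any energy: barriers are counted from the minimum at the reactant end of the path; unless something else is named they are given in electronic energy, in the gas phase, at B3LYP-D3(BJ)/def2-SVP. The calculation gives a barrier of 39.6 kcal/mol in electronic energy above the minimum at the reactant end of the path at B3LYP-D3(BJ)/def2-SVP in the gas phase. Across the three functionals, the same saddle point gives a barrier in electronic energy above the minimum at the reactant end of the path in the gas phase of 42.7 kcal/mol at M06-2X/def2-TZVP, 41.1 kcal/mol at ωB97M-V/def2-TZVP and 39.6 kcal/mol at B3LYP-D3(BJ)/def2-SVP. For the ring against the open chain the calculation gives a reaction energy of 11.8 kcal/mol in electronic energy between the minima at the two ends of the path at B3LYP-D3(BJ)/def2-SVP in the gas phase.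

Now we go through the items one at a time. On the barrier: the blind forecast of 40.0 kcal/mol for the barrier in electronic energy above the minimum at the reactant end of the path at B3LYP-D3(BJ)/def2-SVP in the gas phase came out 0.4 kcal/mol too high, which counts as a hit. On the length of the new bond: the blind forecast of 2.12 Å for C5-C9 at the transition state came out 0.12 Å too short, which counts as a hit. On the position of the transition state along the path: the blind forecast that the transition state would be late does not hold: this is a central transition state.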